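At the reactant end of the path stands `C[Si](C)(C)[C@@H]1C=CC=C1F`, a cyclopentadiene: a ring of five carbon atoms with two double bonds and one saturated ring carbon. In labelled form the reactant is `C[Si:1](C)(C)[C@@H:2]1[CH:5]=[CH:6][CH:8]=[C:4]1F`. Read round the ring, the atoms run C2, C5, C6, C8, C4 and back to C2. The saturated ring carbon is C2, which holds a hydrogen and the trimethylsilyl group through Si1. Its two ring neighbours are C4, which carries the fluorine, and C5, which carries a hydrogen. C5-C6 and C8-C4 are the double bonds as drawn, and C6-C8 is the single bond that links them.

The product is `C[Si](C)(C)[C@@H]1C=CC(F)=C1`, in labelled form `C[Si:1](C)(C)[C@H:5]1[CH:2]=[C:4](F)[CH:8]=[CH:6]1`. In it the saturated ring carbon is C5, which holds the trimethylsilyl group, and the fluorine is still on C4. The silyl group has thus moved from one ring carbon to its neighbour, with its three methyl groups staying on Si1. Si1-C2 breaks and Si1-C5 forms. Around the ring, C2-C4 rises to a double bond, C6-C8 rises to a double bond, C5-C6 drops to a single bond, and C8-C4 drops to a single bond. No ring bond breaks, and the ring stays five-membered.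

Three questions are open. Where along the path does the transition state lie? Do the two silicon-carbon bonds change together or one after the other? And how high is the barrier to this shift?

Energies are given in electronic energy at B3LYP-D3(BJ)/def2-SVP in the gas phase, unless something else is named, and a barrier is counted from the minimum at the reactant end of the path. By bond order is meant the Wiberg bond order in the IAO basis, by charge the IAO charge.

What there is to look at in the molecule is the silicon atom and its distances to the two ring carbons C2 and C5. At 3% of the stretch of the path in which the bonds change the electronic energy at B3LYP-D3(BJ)/def2-SVP in the gas phase is 6.3 kcal/mol above the minimum at the reactant end of the path, with Si1-C5 at 2.62 Å (bond order 0.06), Si1-C2 at 1.98 Å (0.71).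

Next comes the transition state, and with it the place of the saddle point on the path. In the calculation, the transition state comes at 45% of the stretch of the path in which the bonds change. Judged by how far the bond changes have come, the transition state is central.

The two silicon-carbon bonds are the next thing to examine. As for these bonds, Si1-C2 is half changed at 45% of the stretch of the path in which the bonds change, and Si1-C5 is half changed at 46% of that stretch. At the transition state, Si1-C2 and Si1-C5 are about equally far along. The path has a single stage.

The height of the path is the remaining question. The climb to this transition state comes out as a 16.8 kcal/mol barrier in electronic energy above the minimum at the reactant end of the path at B3LYP-D3(BJ)/def2-SVP in the gas phase. Beside it stands a 15.0 kcal/mol barrier in electronic energy above the minimum at the reactant end of the path at ωB97M-V/def2-TZVP//B3LYP-D3(BJ)/def2-SVP in the gas phase.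

Then the eye moves to the other end of the stretch, with the silicon atom now bonded to C5. At 100% of the stretch of the path in which the bonds change the electronic energy at B3LYP-D3(BJ)/def2-SVP in the gas phase is 4.8 kcal/mol above the minimum at the reactant end of the path, with Si1-C5 at 1.97 Å (bond order 0.71), Si1-C2 at 2.63 Å (0.06).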